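We begin at the reactant end of the path, with the two molecules side by side on the board and nothing yet joined between them: `Clc1ccc([N:4]=[N+:1]=[N-:6])cc1.C[C:3]#[C:7]Br>>C[c:3]1[n:6][n:1][n:4](-c2ccc(Cl)cc2)[c:7]1Br`. As drawn, from left to right, this step is a 1,3-dipolar cycloaddition of an azide to an alkyne.

Let us read the partners one at a time. The azide is `[N-:6]=[N+:1]=[N:4]c1ccc(Cl)cc1`, a chain of three nitrogens. N4 is the nitrogen that carries the chlorophenyl ring, N1 is the middle nitrogen with the formal positive charge, and N6 is the terminal nitrogen with the formal negative charge. The chlorine stands para to N4 on that ring. The other molecule is `C[C:3]#[C:7]Br`, with a triple bond between C3 and C7. C3 carries the methyl group, and C7 carries the bromine.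

Now we turn to the right-hand side of the board. The product `C[c:3]1[n:6][n:1][n:4](-c2ccc(Cl)cc2)[c:7]1Br` is drawn with a ring of five atoms. Reading round it, we meet N4, N1, N6, C3 and C7, and then N4 again. Two bonds form, N4-C7 and N6-C3, and no drawn bond breaks. C7 keeps its bromine and is now joined to N4, the nitrogen with the chlorophenyl ring. C3 keeps its methyl group and is now joined to N6. The links N4-N1, N1-N6 and C7-C3 are already there on the left and stay in the ring.

For what comes next we fix one convention: by bond order is meant the Wiberg bond order in the IAO basis, by charge the IAO charge.

Several things are open on the board. Where along the path does the transition state lie, and how high is it? Do the two new bonds change together or one after the other? And how many stages does the path have?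

Before any height goes on the board, one more convention: energies are given in electronic energy at B3LYP-D3(BJ)/def2-SVP in the gas phase, unless something else is named, and a barrier is counted from the complex of the two partners.

We now walk along the path from the reactant end, using the stretch in which the bonds change as our ruler. The two gaps to watch are the one from N4 to C7 and the one from N6 to C3. Our opening stop looks at those two gaps between the azide and the alkyne. At 2% of the stretch of the path in which the bonds change the electronic energy at B3LYP-D3(BJ)/def2-SVP in the gas phase is 15.6 kcal/mol above the complex of the two partners, with N4-C7 at 2.51 Å (bond order 0.07), N6-C3 at 2.48 Å (0.07).

Next we look for the saddle point between the two ends of the path. Where does it lie? The transition state lies at 28% of the stretch of the path in which the bonds change. Judged by how far the bond changes have come, the transition state is early.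

How high is it? The calculation finds a barrier in electronic energy above the complex of the two partners at B3LYP-D3(BJ)/def2-SVP in the gas phase that comes to 21.7 kcal/mol. Right beside it stands a barrier in electronic energy above the complex of the two partners at ωB97M-V/def2-TZVP//B3LYP-D3(BJ)/def2-SVP in the gas phase that comes to 25.9 kcal/mol.

Back to the two new bonds: how do they stand to each other at that saddle point? At the transition state, N6-C3 and N4-C7 are about equally far along. And across the stretch as a whole? Bond by bond, N6-C3 reaches half of its change at 52% of the stretch of the path in which the bonds change, and N4-C7 reaches half of its change at 58% of that stretch.

How many stages does the path have? The path has a single stage.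

We move on to the atoms of the ring near the close of the stretch, and once again we read the two new bonds. At 97% of the stretch of the path in which the bonds change the electronic energy at B3LYP-D3(BJ)/def2-SVP in the gas phase is 45.2 kcal/mol below the complex of the two partners, with N4-C7 at 1.48 Å (bond order 1.11), N6-C3 at 1.39 Å (1.24). At 97% of that stretch the path is not yet at its end: the energy there lies 19.1 kcal/mol above the minimum at the product end of the path. The calculation gives a reaction energy of -64.3 kcal/mol in electronic energy between the minima at the two ends of the path at B3LYP-D3(BJ)/def2-SVP in the gas phase.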